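In the reaction `COC(=O)[C@@:6]12C[C@@H](CC#N)[C@@H:3]([CH:9]=[CH:7]1)[O:8][C:1]2=O>>COC(=O)[C:6]1=[CH:7][CH:9]=[CH:3][C@H](CC#N)C1.O=[C:1]=[O:8]`, a methyl ester group sits on C6, and a cyanomethyl group sits on the ring carbon bonded to C3. As drawn, from left to right, this step is a retro-Diels-Alder loss of carbon dioxide from the bicyclic adduct of a 2-pyrone and an alkene. The reactant `COC(=O)[C@@:6]12[CH:7]=[CH:9][C@@H:3]([O:8][C:1]1=O)[C@H](CC#N)C2` is a bicycle with C6 and C3 as its bridgeheads. Three bridges of two atoms each join them: C7 and C9, linked by a double bond; C1 and O8, a lactone unit whose C1 carries a carbonyl oxygen; and a methylene carbon on C6 with the cyanomethyl-bearing carbon on C3. Each ring of the bicycle has six atoms. Beside the ester group, C6 is bonded to C1, C7 and the methylene carbon. C3 is bonded to O8, C9, the cyanomethyl-bearing carbon and one hydrogen. On the product side stand two separate molecules. The molecule `COC(=O)[C:6]1=[CH:7][CH:9]=[CH:3][C@H](CC#N)C1` has one ring of six carbons with two double bonds. The molecule `O=[C:1]=[O:8]` is carbon dioxide, built from C1, O8 and the carbonyl oxygen of C1. C6-C1 breaks, and C3-O8 breaks. Neither product holds a bond between atoms that were apart in the reactant. C6-C7 rises to a double bond. C9-C3 rises to a double bond. C7-C9 drops to a single bond. O8-C1 rises to a double bond. In the ring product, C6 has three neighbours: the ester carbon, C7 and the methylene carbon. C3 there has C9, the cyanomethyl-bearing carbon and its hydrogen. Only the level of the energy changes: the geometries are those of B3LYP-D3(BJ)/def2-SVP; the comparison is of electronic energies in the gas phase; by reaction energy is meant the difference between the separate, relaxed molecules of the two sides. The reaction energy of this step is -9.7 kcal/mol at B3LYP-D3(BJ)/def2-SVP, -7.4 kcal/mol at ωB97M-V/def2-TZVP, a shift of +2.3 kcal/mol. Over 384 counted steps of this class, the shift has its median at +1.5 kcal/mol; +0.7 kcal/mol to +2.7 kcal/mol holds eight of ten; this step is among those counted and lies inside that span. For a further step in this class, the estimate of the reaction energy at ωB97M-V/def2-TZVP is the value at B3LYP-D3(BJ)/def2-SVP plus 1.5 kcal/mol, with a margin of 1.2 kcal/mol, as far as that span reaches from the median; the margin is on the shift between the two levels alone, not on how accurate either level is. For this step the rule yields -9.7 kcal/mol plus 1.5 kcal/mol, that is -8.2 kcal/mol; the calculation at ωB97M-V/def2-TZVP has -7.4 kcal/mol, a gap of 0.8 kcal/mol, inside the margin.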